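What stands on the atoms that will react? In `[CH:1]#[N+:7][NH-:9]` a chain of three heavy atoms runs from C1 through N7 to N9. C1 carries one hydrogen and is triple-bonded to N7, which bears the formal positive charge. N9 carries one hydrogen and the formal negative charge. No other group stands on this chain. In `CC(C)C[C:3]#[CH:5]` the triple bond joins C3 and C5. C5 carries a single hydrogen, and C3 carries the isobutyl group, whose branch point lies one methylene away from the triple bond. One end of the alkyne therefore bears a hydrogen and the other bears a carbon chain, while the two ends of the three-atom chain are a carbon and a nitrogen.

Before any energy is worth asking for, the fork has to be plain. Which atoms can meet which? One orientation is `[CH:1]#[N+:7][NH-:9].CC(C)C[C:3]#[CH:5]>>CC(C)C[c:3]1[cH:1][n:7][nH:9][cH:5]1`, the substituted carbon at carbon path: C1-C3 forms and N9-C5 forms. The other is `[CH:1]#[N+:7][NH-:9].CC(C)C[C:3]#[CH:5]>>CC(C)C[c:3]1[nH:9][n:7][cH:1][cH:5]1`, the substituted carbon at nitrogen path: C1-C5 forms and N9-C3 forms. Each product has a ring of five atoms, built from the same C1, N7, N9, C3 and C5. The drawing alone leaves open how high either barrier stands.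

What would one expect from these structures? The forecaster reasoned that the occupied frontier orbital of the dipole would be concentrated on C1. It reasoned that the alkyl group would push the empty orbital of the alkyne toward C5, which is probably mistaken, since an alkyl group usually leaves that orbital slightly larger on the substituted carbon, C3. On that premise, the forecaster judged that pairing these large coefficients would bring C1 onto C5 and N9 onto C3. The forecaster thought that the branched chain would cost less beside the nitrogen end than beside C1. The forecaster expected that the substituted carbon at nitrogen path would have the lower barrier.

Energies are given in electronic energy at ωB97M-V/def2-TZVP//B3LYP-D3(BJ)/def2-SVP in the gas phase and a barrier is counted from the separated molecules, unless something else is named. Now the two barriers. The blind forecast that the substituted carbon at nitrogen path would have the lower barrier does not hold: the barrier in electronic energy above the separated molecules at ωB97M-V/def2-TZVP//B3LYP-D3(BJ)/def2-SVP in the gas phase on the substituted carbon at carbon path, 10.6 kcal/mol, and that on the substituted carbon at nitrogen path, 9.7 kcal/mol, are about the same.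

How wide is that gap, in plain terms? The barrier in electronic energy above the separated molecules at ωB97M-V/def2-TZVP//B3LYP-D3(BJ)/def2-SVP in the gas phase of the substituted carbon at nitrogen path and that of the substituted carbon at carbon path lie 0.9 kcal/mol apart, which counts as about the same. The substituted carbon at nitrogen path and the substituted carbon at carbon path lie too close to name a winner.

A sceptic then wants to see the saddle points themselves. At the transition state of each path the reacting atoms form a ring of five atoms, but a ring on paper says nothing about how much of each bond exists there. By bond order is meant the Wiberg bond order in the IAO basis, by charge the IAO charge, at B3LYP-D3(BJ)/def2-SVP. Where on the path do the two structures stand? The transition state is early in both paths. What of the individual bonds? C1-C3 has made 18% of its change in bond order at the transition state of the substituted carbon at carbon path, and N9-C5 has made 16% of its change in bond order. C1-C3 and N9-C5 are about equally far along at the transition state of the substituted carbon at carbon path. The other orientation has its own pair of bonds to inspect. C1-C5 has made 18% of its change in bond order at the transition state of the substituted carbon at nitrogen path, and N9-C3 has made 14% of its change in bond order.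

Where does the charge sit on the alkyne carbons at these structures? The calculation has -0.05 e on C3 at the transition state of the substituted carbon at carbon path and -0.23 e on C5. The other orientation carries -0.01 e on C3 at the transition state of the substituted carbon at nitrogen path and -0.26 e on C5. And the two ends of the three-atom chain? The two paths are about the same in the charge on C1 and the charge on N9, all at the transition state.

What remains to be asked concerns the ends of the two paths. In `CC(C)C[c:3]1[cH:1][n:7][nH:9][cH:5]1` the isobutyl group stands on C3, which is bonded to C1 and C5. In `CC(C)C[c:3]1[cH:5][cH:1][n:7][nH:9]1` it stands on C3, which is bonded to N9 and C5. What energy goes with each ring? The reaction energy in electronic energy between the separate, relaxed molecules of the two sides at ωB97M-V/def2-TZVP//B3LYP-D3(BJ)/def2-SVP in the gas phase on the substituted carbon at carbon path, -109.0 kcal/mol, is higher than that on the substituted carbon at nitrogen path, -111.0 kcal/mol.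

One last check: what do the two barriers look like with the method that supplied the geometries? The barrier in electronic energy above the separated molecules at B3LYP-D3(BJ)/def2-SVP in the gas phase on the substituted carbon at carbon path, 7.8 kcal/mol, is higher than that on the substituted carbon at nitrogen path, 6.7 kcal/mol.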